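Where can the amide carbon of this molecule go, and how do the two possibilities compare? Let us begin with the drawing, `N[C:6](=O)[CH2:7]/[C:1](O)=[CH:5]/O`. C6 is the amide carbon, and it carries the amino group and the carbonyl oxygen. Beside it stands C7, a methylene group bonded to C6 and to C1. C1 carries a hydroxyl group and is double-bonded to C5, and C5 carries a hydroxyl group of its own and one hydrogen. These four carbons are the reacting atoms.

Two channels share this reactant. In both of them C7-C6 breaks and C1-C5 drops to a single bond, and at both transition states the reacting atoms form a ring of four atoms. The channels part over the new home of C6 and over what becomes of C7.

Channel 1 is drawn as `N[C:6](=O)[CH2:7]/[C:1](O)=[CH:5]/O>>N[C:6](=O)[C:1]1(O)[CH:5](O)[CH2:7]1`. Here C6-C1 forms and C7-C5 forms. The product, `NC(=O)C1(O)CC1O`, holds a three-membered carbon ring, with the amide group and a hydroxyl group on one ring carbon.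

Channel 2 is drawn as `N[C:6](=O)[CH2:7]/[C:1](O)=[CH:5]/O>>N[C:6](=O)[C@@H:5](O)[C:1](O)=[CH2:7]`. Here C6-C5 forms, and C7-C1 rises to a double bond. In this product, `[CH2:7]=[C:1](O)[C@H:5](O)[C:6](N)=O`, C5 carries the amide group and its hydroxyl group, and C7 is a methylene group double-bonded to C1.

Three questions are open. How far has each changing bond come at each saddle point? How high is each barrier? And what differs between the two saddle points?

A word on terms: charges are IAO charges and bond orders are Wiberg bond orders in the IAO basis, at B3LYP-D3(BJ)/def2-SVP on the data set's geometries.

Take channel 1 now. Its saddle point shows lengths of 2.06 Å for C7-C5 and 1.58 Å for C6-C1 and 1.57 Å for C7-C6 at the transition state of channel 1. Of the two new bonds, which has come further? At the transition state of channel 1, C6-C1 is further along than C7-C5. And how does the breaking bond stand beside them? At the transition state of channel 1, C6-C1 is further along than C7-C6, and at the transition state of channel 1, C7-C5 is further along than C7-C6. As plain distances, C6-C1 at the transition state of channel 1, 1.58 Å, and C7-C6, 1.57 Å, are about the same.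

In channel 2, C6-C5 is the one bond that forms and C7-C6 the one that breaks. The saddle point here shows lengths of 1.80 Å for C6-C5 and 1.84 Å for C7-C6 at the transition state of channel 2. Which of these two has come further? At the transition state of channel 2, C6-C5 is further along than C7-C6. Looking at each saddle point as a whole, the transition state is central in both channels.

Now for the energies. Barriers are counted from the reactant as the data set optimised it on its own; unless something else is named they are given in electronic energy, in the gas phase, at B3LYP-D3/TZVP. The energies are the RGD1 data set's own, at B3LYP-D3/TZVP; the set assigned each saddle point to its reaction with a trained classifier and reports no path followed from any of them at a DFT level; bond orders and charges are ours, at B3LYP-D3(BJ)/def2-SVP on the data set's geometries.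

How high is each barrier, then? From channel 1 to channel 2 the barrier in electronic energy at B3LYP-D3/TZVP in the gas phase (above the reactant as the data set optimised it on its own) goes down by 3.3 kcal/mol, from 82.5 kcal/mol to 79.2 kcal/mol. Channel 2 has the lower barrier of the two channels told here. And how do the two products stand? The reaction energy in electronic energy at B3LYP-D3/TZVP in the gas phase (between the molecules of the two sides, each as the data set optimised it on its own) on channel 1, 15.7 kcal/mol, is higher than that on channel 2, 2.3 kcal/mol.

That leaves the charges on the carbons at the two saddle points. In channel 1 the calculation places -0.26 e on C7 at the transition state of channel 1 and 0.37 e on C6. In channel 2 the same two atoms carry -0.41 e on C7 at the transition state of channel 2 and 0.41 e on C6. C5 receives a new bond in both channels, from C7 in channel 1 and from C6 in channel 2. Side by side, the charge on C5 at the transition state of channel 1, 0.14 e, is more positive than that at the transition state of channel 2, 0.00 e.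

Does the charge on C5 at the transition state go along with the barrier here?

In this pair the lower barrier in electronic energy at B3LYP-D3/TZVP in the gas phase goes with the less positive charge on C5 at the transition state.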